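`C[N+:4]([CH-:8][C:7](C1CCC1)=[CH2:3])=[CH2:6]>>C[N:4]1[CH:8]=[C:7](C2CCC2)[CH2:3][CH2:6]1`

`CC(=O)O[C:7](=[CH2:3])[CH-:8][N+:4](C)=[CH2:6]>>CC(=O)O[C:7]1=[CH:8][N:4](C)[CH2:6][CH2:3]1`

The two reactions shown share their class: either one, taken from left to right as drawn, is a 1,5-electrocyclisation of a C-vinyl azomethine ylide.

Both the cyclobutyl member and the acetoxy member share one reacting chain of five atoms, C3, C7, C8, N4 and C6, with a methyl group on N4. Each left-hand side is an open chain: the methylene end C3 is doubly bonded to C7, C7 is singly bonded to C8, C8 bears a formal negative charge and is bonded to N4, and N4 bears a formal positive charge and is doubly bonded to the methylene end C6. Each right-hand side is a neutral molecule with a five-membered ring that holds one nitrogen. In both members, C6-C3 forms and closes this ring. C7-C3 drops to a single bond, N4-C6 drops to a single bond, and C8-C7 rises to a double bond. The formal charges on C8 and N4 are gone on the right-hand side. The one group that is changed stands on C7. In the cyclobutyl member, C7 carries the cyclobutyl ring through one of its ring carbons; in the acetoxy member, C7 carries the acetoxy group through its single-bonded oxygen. On each side of both reactions, the group sits directly on an atom whose bonds change, and that atom is next to C3, one end of the new bond.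

Neither the level nor the medium changes: each number is a reaction energy at B3LYP-D3(BJ)/def2-SVP in the gas phase; two reaction energies within 1.0 kcal/mol of each other are too close to call; otherwise the more negative one is named as the lower; a reaction energy is, for both members, the difference between the reactant and the product, each at its lowest located minimum, left-hand side subtracted from right-hand side; the same structures, optimised at B3LYP-D3(BJ)/def2-SVP, are used for both kinds of energy, and the harmonic frequencies come from that level; in the free energies the temperature is 298.15 K and each molecule is an ideal gas at 1 atm.

The cyclobutyl member's reaction energy in electronic energy amounts to -39.6 kcal/mol, the acetoxy member's to -37.2 kcal/mol; the two differ by 2.4 kcal/mol, with the cyclobutyl member the lower.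

The reaction energies in free energy are -36.8 kcal/mol (the cyclobutyl member) and -34.5 kcal/mol (the acetoxy member): a difference of 2.3 kcal/mol, and the cyclobutyl member lies lower.

Subtracting the cyclobutyl member's reaction energy from the acetoxy member's gives the energy of a formal exchange: the acetoxy member's reaction forwards, the cyclobutyl member's backwards.

The step from electronic energy to free energy changes the reaction energy of the cyclobutyl member by +2.8 kcal/mol and that of the acetoxy member by +2.7 kcal/mol; the difference between the two changes by 0.1 kcal/mol, from +2.4 kcal/mol to +2.3 kcal/mol.

In this class, where 154 pairs of 112 reactions are counted, the median sizes are 2.7 kcal/mol for the shift of a reaction energy and 0.3 kcal/mol for the change of a difference; in eight pairs out of ten the change stays at 0.8 kcal/mol or less; 132 pairs can be ranked in electronic energy, and in free energy the ranking is unchanged in 125, reversed in none and lost, as too close, in 7; this pair was itself counted for the class.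

Looking ahead to the next pair of this class, the difference in free energy can be put equal to the one in electronic energy, a rule that is off by 0.8 kcal/mol or less eight times out of ten; the ranking is kept in 125 of 132 ranked pairs; a difference changes by 0.3 kcal/mol in the median, a reaction energy on its own shifts by 2.7 kcal/mol: at least twice as much; the counts compare one setting with the other and give no verdict on the harmonic treatment.

In this pair the difference changes by 0.1 kcal/mol, within the rule's 0.8 kcal/mol; and the cyclobutyl member keeps the lower reaction energy from electronic energy to free energy.

How often such an estimate holds was counted on some computed cases of the class; for further cases it may hold less often.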